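Student: Once I have the electronic barrier of a reaction, what happens to it on the way to a free energy, and does it go the same way for a molecule that splits and for one that only rearranges?

Tutor: Let us take two computed cases and start from the drawings. The first reaction is `[H]/N=C\[CH:7]([O:10][CH2:12]C)[NH:11]C>>[H]/N=C\[CH:7]=[O:10].C[NH:11][CH2:12]C`, and the second reaction is `C[C@H]1[O:9][C:3](=O)[CH:8]=[CH:1]1>>C[C@H]1[O:9][C@H:1]1[CH:8]=[C:3]=O`. They share no molecule and they differ in many things. We will read those off the structures one at a time.

Take the first reaction. What goes in is a single open chain, `[H]/N=C\[CH:7]([O:10][CH2:12]C)[NH:11]C`. At one end stands an imine group whose nitrogen bears a hydrogen. The imine carbon is joined to C7. C7 holds one hydrogen, an ethoxy group through O10 and a methylamino group through N11. C12 is the methylene carbon of the ethyl group, and in the reactant it sits on O10. Now follow the changes. C12-N11 forms. C12-O10 breaks, and N11-C7 breaks. C7-O10 rises to a double bond. In words, the ethyl group passes from oxygen to nitrogen, the nitrogen lets go of C7, and the oxygen stays on C7 as a carbonyl oxygen. At the transition state the reacting atoms C7, O10, C12 and N11 form a ring of four atoms. At the end there are two molecules. One is `[H]/N=C\[CH:7]=[O:10]`, an aldehyde that keeps the untouched imine group. The other is `C[NH:11][CH2:12]C`, a secondary amine with a methyl and an ethyl group on N11. One bond forms and two break. How high is the barrier, and how is it counted?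

All barriers here stand at ωB97M-V/def2-TZVP on geometries from B3LYP-D3(BJ)/def2-SVP in the gas phase; each barrier is counted from the minimum at the reactant end of the path. The frequencies at B3LYP-D3(BJ)/def2-SVP give the zero-point and thermal terms; the temperature is 298.15 K. The barrier of the first reaction, kind by kind, in kcal/mol: 72.6 (electronic energy), 70.0 (with zero-point energy), 69.8 (enthalpy), 70.7 (free energy, harmonic, 1 atm), 70.5 (free energy, low modes after Grimme, 1 M).

Now the second reaction. What goes in is `C[C@H]1[O:9][C:3](=O)[CH:8]=[CH:1]1`, a ring of five atoms. Going round it, we meet O9, the carbonyl carbon C3, then C8, then C1, and finally a carbon that bears a methyl group and a hydrogen and closes the ring back to O9. C3 carries an oxygen outside the ring, which makes the molecule a lactone. C8 and C1 are joined by a double bond. The changes are these. O9-C1 forms. O9-C3 breaks. C8-C1 drops to a single bond. C3-C8 rises to a double bond. At the transition state the reacting atoms O9, C3, C8 and C1 form a ring of four atoms. What comes out is one molecule, `C[C@H]1[O:9][C@H:1]1[CH:8]=[C:3]=O`. In it O9, C1 and the methyl-bearing carbon make a ring of three atoms, an epoxide. On C1 hangs a side chain in which C8 is doubly bonded to C3, and C3 is doubly bonded to its old oxygen: a ketene group. The ring of five is gone. One bond forms and one breaks.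

The barrier of the second reaction, kind by kind, in kcal/mol: 77.4 (electronic energy), 74.5 (with zero-point energy), 74.9 (enthalpy), 74.1 (free energy, harmonic, 1 atm), 74.1 (free energy, low modes after Grimme, 1 M).

Set the two drawings next to each other. In both, a single molecule goes in, four atoms make up the ring at the transition state, and an oxygen lets go of a carbon atom. In the first reaction a nitrogen takes part and receives an alkyl group. In the second reaction the changing bonds run between carbon and oxygen atoms alone. The first reaction starts from an open chain and creates a carbonyl group that was absent at the start. The second reaction starts from a ring, ends with another ring, and keeps the carbonyl oxygen it had. On the count of molecules, the first reaction turns one molecule into two, the second reaction one into one; in neither is a hydrogen among the atoms whose bonds form or break.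

What does the zero-point energy do to each barrier? In the calculation, zero-point energy shifts the first reaction's barrier by -2.6 kcal/mol and the second's by -2.9 kcal/mol: the two steps are about the same. What happens between enthalpy and free energy? At that point going from enthalpy to free energy (harmonic, 1 atm) moves the first reaction's barrier by +0.9 kcal/mol and the second reaction's by -0.8 kcal/mol: the first reaction's step is the higher by 1.7 kcal/mol.

How do the two zero-point steps stand among other computed reactions of their own sort? -2.6 kcal/mol is the first reaction's zero-point step; the 1,588 computed reactions in which one molecule ends as more have a median of -4.2 kcal/mol, with the first tenth at -6.1 kcal/mol and the last at -2.3 kcal/mol: it lies between the two tenths. Beside it, -2.9 kcal/mol is the second reaction's zero-point step; the 5,363 computed reactions in which one molecule stays one have a median of -2.2 kcal/mol, with the first tenth at -3.9 kcal/mol and the last at -0.9 kcal/mol: it lies between the two tenths.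

The fifth kind of energy also changes the standard state. From 1 atm to 1 M neither free-energy barrier moves: in each reaction one species becomes one saddle point.

Where does all this leave the two barriers against each other? Computed side by side, in electronic energy the second reaction's barrier is the higher by 4.8 kcal/mol, in free energy (low modes after Grimme, 1 M) by 3.6 kcal/mol: the gap has shrunk by 1.2 kcal/mol. Does the count of molecules go along with the zero-point step across many pairs? The calculations find that this pair's two zero-point steps are about the same; in 66 of 100 pairs of this kind the zero-point step is the lower for the reaction whose molecule ends as more.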